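The reaction as drawn is `[CH:7]#[N+:8][CH2-:4].CC(C)C[CH:3]=[C:5](C)C>>CC(C)C[C@H:3]1[CH:7]=[N:8][CH2:4][C:5]1(C)C`.

Each partner brings two reacting carbons. In `[CH:7]#[N+:8][CH2-:4]` the atom C7 carries a single hydrogen and is triply bonded to N8, which bears the formal positive charge. On the other side of N8 sits C4, a methylene end with the formal negative charge. In `CC(C)C[CH:3]=[C:5](C)C` the double bond joins C3 and C5. C3 carries one hydrogen and an isobutyl group, and C5 carries two methyl groups and no hydrogen.

Two bonds form, C7-C3 and C4-C5. C7, the end with the hydrogen, meets C3, the carbon with the isobutyl group, and the methylene end C4 meets C5, the carbon with the two methyl groups. C3-C5 drops to a single bond. The product `CC(C)C[C@H:3]1[CH:7]=[N:8][CH2:4][C:5]1(C)C` has a five-membered ring. In that ring N8 stands between C7 and C4 and carries no formal charge, and C7 is doubly bonded to N8. As drawn, from left to right, this step is a 1,3-dipolar cycloaddition of a nitrile ylide to an alkene.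

The path needs its terms. Energies are given in electronic energy at B3LYP-D3(BJ)/def2-SVP in the gas phase and a barrier is counted from the complex of the two partners, unless something else is named. Likewise, by bond order is meant the Wiberg bond order in the IAO basis, by charge the IAO charge.

The atoms to watch are the pairs C7 and C3, and C4 and C5. In the calculation, the point at 25% of the stretch of the path in which the bonds change has an electronic energy at B3LYP-D3(BJ)/def2-SVP in the gas phase of 12.4 kcal/mol above the complex of the two partners, with 2.46 Å for C7-C3 (bond order 0.19), 2.52 Å for C4-C5 (0.18).

Where does the transition state lie on that stretch? The transition state comes at 32% of the stretch of the path in which the bonds change.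

How far have the bond changes come at that saddle point? Judged by how far the bond changes have come at the transition state, 26% on average (under 40% early, over 60% late), the transition state is early; the per cent of the stretch says where it lies on the way, which is another measure.

Which of the two new bonds, C7-C3 or C4-C5, has come further there? C7-C3 and C4-C5 are about equally far along at the transition state.

How high is the barrier? The calculation finds a barrier of 12.8 kcal/mol at B3LYP-D3(BJ)/def2-SVP in the gas phase, in electronic energy, above the complex of the two partners. Beside it stands a barrier of 14.7 kcal/mol at ωB97M-V/def2-TZVP//B3LYP-D3(BJ)/def2-SVP in the gas phase, in electronic energy, above the complex of the two partners.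

Do C7-C3 and C4-C5 change together or one after the other? Along the path C4-C5 and C7-C3 change together. Along the path the bonds change in one stage. Bond by bond, C7-C3 reaches half of its change at 50% of the stretch of the path in which the bonds change, and C4-C5 reaches half of its change at 49% of that stretch.

C7-C3 and C4-C5 are the bonds to look at once more. Along the path, the point at 74% of the stretch of the path in which the bonds change has an electronic energy at B3LYP-D3(BJ)/def2-SVP in the gas phase of 16.6 kcal/mol below the complex of the two partners, with 1.95 Å for C7-C3 (bond order 0.78), 1.98 Å for C4-C5 (0.78). The path goes on beyond the point at 74% of that stretch: the energy there is still 45.1 kcal/mol above the minimum at the product end of the path. The calculation assigns the step a -61.7 kcal/mol reaction energy at B3LYP-D3(BJ)/def2-SVP in the gas phase, in electronic energy, between the minima at the two ends of the path. With the geometries unchanged, a better level, ωB97M-V/def2-TZVP, gives this step a reaction energy of -69.9 kcal/mol.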